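In `F[C:6][F:5].CC[C:9]#[C:8]Cl>>CC[C:9]1=[C:8](Cl)[C@@:6]1(F)[F:5]`, the bonds that have to be made are C6-C9 and C6-C8, and no bond is drawn as broken. As drawn, from left to right, this step is an addition of a singlet carbene to an alkyne (a cyclopropene forms). The carbene `F[C:6][F:5]` has one carbon, C6, with two fluorine atoms on it, one of them F5. In the alkyne `CC[C:9]#[C:8]Cl`, the triple bond C9-C8 carries a chlorine atom at C8 and an ethyl group at C9. The product `CC[C:9]1=[C:8](Cl)[C:6]1(F)[F:5]` has a new three-membered ring of C6, C8 and C9, in which C9-C8 is drawn as a double bond. C6 is now a ring carbon with two fluorine atoms, C8 a ring carbon with the chlorine atom, and C9 a ring carbon with the ethyl group. The geometries come from B3LYP-D3(BJ)/def2-SVP; the barriers, electronic energies in the gas phase, count from the separated molecules. -4.0 kcal/mol: by so much this step's barrier moves from B3LYP/def2-SVP, 6.6 kcal/mol, to B3LYP-D3(BJ)/def2-SVP, 2.6 kcal/mol. The class's own record, 82 steps computed alike: a median move of -4.4 kcal/mol, eight of ten from -5.2 kcal/mol to -3.6 kcal/mol: this step lies inside that span. The barrier at B3LYP-D3(BJ)/def2-SVP of a next step computed alike is estimated by its barrier at B3LYP/def2-SVP with the class's median added, give or take 0.8 kcal/mol: it held in eight of ten or more of these steps. Two distances for this step: 4.0 kcal/mol between its barriers at B3LYP/def2-SVP and at B3LYP-D3(BJ)/def2-SVP as they stand, 0.4 kcal/mol once the median is added (2.2 kcal/mol): the latter is within the allowance. The 82 steps counted do not include this step.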